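Read the groups at the reacting atoms off the drawing: `C/[C:7](=[N:6]\C1CC1)[N-:1][N+:8]#[C:5]c1ccc(C#N)cc1>>C[c:7]1[n:6](C2CC2)[c:5](-c2ccc(C#N)cc2)[n:8][n:1]1`. The step drawn here, read from left to right, is a ring closure of an N-imidoyl nitrile imine to a 4H-1,2,4-triazole. On the left, C5 is the carbon end of the nitrile imine and carries a phenyl ring with a cyano group in the para position. C5 is triple-bonded to N8, which bears the formal plus charge. N8 is bonded to N1, which bears the formal minus charge. N1 is bonded to C7, and C7 carries a methyl group and is double-bonded to N6. N6 is the imine nitrogen, and its one substituent is a cyclopropyl group. The chain C5, N8, N1, C7, N6 has the aryl-bearing carbon at one end and the cyclopropyl-bearing nitrogen at the other, and the new bond C5-N6 joins those ends. C5-N8, triple as drawn, drops to a double bond. C7-N6 drops to a single bond. N1-C7 rises to a double bond. The product `C[c:7]1[n:1][n:8][c:5](-c2ccc(C#N)cc2)[n:6]1C1CC1` is a five-membered ring of three nitrogens and two carbons with no formal charges left. C5 now bears the aryl ring between N8 and N6, and N6 bears the cyclopropyl group between C5 and C7. The geometries come from B3LYP-D3(BJ)/def2-SVP; the barriers, electronic energies in the gas phase, count from the reactant at its lowest located minimum. This step's barrier is 7.5 kcal/mol at B3LYP/def2-SVP and 4.9 kcal/mol at B3LYP-D3(BJ)/def2-SVP: it moves by -2.6 kcal/mol. The 65 steps of its class computed alike show -1.5 kcal/mol in the median for that change, eight of ten between -1.7 kcal/mol and -1.1 kcal/mol: this step lies under the lower end of that span. The barrier at B3LYP-D3(BJ)/def2-SVP of a next step computed alike is estimated by its barrier at B3LYP/def2-SVP with the class's median added, give or take 0.4 kcal/mol: in eight of ten cases or more a counted step stayed within the allowance. Left as it stands, this step's 7.5 kcal/mol at B3LYP/def2-SVP lies 2.6 kcal/mol from its barrier at B3LYP-D3(BJ)/def2-SVP; counting the median in, the sum is 6.0 kcal/mol, the distance 1.1 kcal/mol: outside the allowance. This step does not belong to the 65 steps counted.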